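The forecaster could see the two drawn structures, the named atoms and the bonds that change, and nothing of the energy surface or of any optimised geometry. The reactant `N[c:2]1[cH:4][o:1][cH:7][cH:8]1` is a five-membered ring made of O1, C4, C2, C8 and C7, with an amino group on C2 and the hydrogen H8 on C8. The product `N[C@H:2]([CH:4]=[O:1])[C:8]#[CH:7]` is an open chain. In it C2 carries the amino group, the former H8, the aldehyde carbon C4 and the alkyne carbon C8. Read off the drawings, C2-H8 forms, C8-H8 breaks and O1-C7 breaks, so the ring opens while the hydrogen moves to the neighbouring carbon. The whole step reads `N[c:2]1[cH:4][o:1][cH:7][cH:8]1>>N[C@H:2]([CH:4]=[O:1])[C:8]#[CH:7]`.

The forecaster reasoned that this would be a hydrogen shift between adjacent carbons coupled to the opening of the ring in one motion. It reasoned that the stabilisation of the ring would have to be given up, and that a bond from carbon to hydrogen would have to be broken, before the new bonding could compensate. The forecaster argued that the amino group would push electron density onto C2 and should thereby work against the arrival of the hydrogen. It thought that the same donation would help the ring to open and should support the open form. On balance the forecaster expected a barrier of the size it thought typical for such ring openings by hydrogen migration. For the geometry, the forecaster pictured the hydrogen bridging the two carbons about midway, and it expected the bond to C8 to be the shorter of the two. The forecaster judged that the ring system would already be destroyed while the alkyne and the carbonyl would not yet be made, and it therefore guessed a central transition state.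

In the optimised saddle point the reacting atoms form a ring of six atoms. The migrating hydrogen starts with C8-H8 at 1.09 Å at the reactant end of the path. On the side of the new bond the saddle point has C2-H8 at 1.18 Å at the transition state. The forecast of 1.40 Å for C2-H8 was 0.22 Å too long. The old bond appears there as C8-H8 at 1.56 Å. For this second distance, the forecast of 1.30 Å for C8-H8 was 0.26 Å too short. The ring bond to oxygen shows O1-C7 at 1.35 Å at the reactant end of the path and then O1-C7 at 1.40 Å at the transition state.

How far has each bond come? A convention is needed here: the charges are IAO charges and the bond orders are of Wiberg's kind, in the IAO basis, at B3LYP-D3(BJ)/def2-SVP. By this count C2-H8 has covered 69% of the way to its product bond order at the transition state, and C8-H8 has covered 80% of the way to its product bond order. For the ring opening, O1-C7 has covered 8% of the way to its product bond order. The ring is thus still closed, and in that respect the guess that the ring system would already be destroyed does not hold. Over the set, the three forming and breaking bonds have made 52% of their change in bond order on average. As to the place of the saddle point on the path, the blind forecast that the transition state would be central holds: this is a central transition state.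

The height of the saddle point remains. For the energies, the level is ωB97M-V/def2-TZVP//B3LYP-D3(BJ)/def2-SVP in the gas phase and the energies are given in electronic energy, unless something else is named; a barrier is counted from the minimum at the reactant end of the path. The path ends on a reaction energy in electronic energy between the minima at the two ends of the path at ωB97M-V/def2-TZVP//B3LYP-D3(BJ)/def2-SVP in the gas phase that comes to 37.9 kcal/mol. The calculation gives a barrier of 89.5 kcal/mol in electronic energy above the minimum at the reactant end of the path at ωB97M-V/def2-TZVP//B3LYP-D3(BJ)/def2-SVP in the gas phase. Against this value, the blind forecast of 63.0 kcal/mol for the barrier in electronic energy above the minimum at the reactant end of the path at ωB97M-V/def2-TZVP//B3LYP-D3(BJ)/def2-SVP in the gas phase was 26.5 kcal/mol too low.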